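In `CC(C)(C)[B@H-:3](C)[N+:4](C)=[CH2:9]>>CC(C)(C)[B:3](C)[N:4](C)[CH3:9]`, boron B3 carries a tert-butyl group, a methyl group and one hydrogen, H3, and its fourth bond goes to nitrogen N4. N4 carries a methyl group and is joined by a double bond to C9, a methylene end with two hydrogens and no other group. The starting material is one neutral molecule with two formal charges, negative on B3 and positive on N4. The atoms B3, N4 and C9 form a chain, and H3 moves from one end of that chain to the other. In this one step the bond B3-H3 breaks, the new bond H3-C9 forms, and C9-N4 drops to a single bond. The product is a neutral molecule with no formal charges: C9 is now a methyl group, giving N4 two methyl groups, and B3 bears three groups and no hydrogen.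

57 reactions that we have computed ourselves make up a card (the numbers of one class's reactions, counted together) of this reaction's class: each is, as drawn, a hydride shift from boron to carbon in the Lewis adduct of a borane and an imine; these reactions all start from the adduct of borane, dimethylborane, or another borane with a hydrogen on boron, and the N-methylimine of cyclobutanone, an imine of formaldehyde, an imine of acetone, or an N-methyl ketimine with two identical carbon groups on the imine carbon, and have their barrier counted from that adduct, not from the free reactants. Measured from the minimum at the reactant end of the path, every barrier here is an electronic energy at ωB97M-V/def2-TZVP//B3LYP-D3(BJ)/def2-SVP in the gas phase. The barriers on the card centre on a median of 25.1 kcal/mol and, for eight of ten, stay between 20.9 kcal/mol and 28.8 kcal/mol. The card's test on itself: each member is left out in turn and given the median of the others; the mean absolute error is 2.6 kcal/mol, and 49% of the estimates lie within two kcal/mol. For this reaction the estimate, the median of the other members, is 25.0 kcal/mol. Computed for this reaction itself, the barrier is 26.5 kcal/mol. Against the card's middle eight tenths this barrier lies inside the span. The estimate is 1.5 kcal/mol too low; this miss is smaller than the card's mean error, 2.6 kcal/mol. At the saddle point, the card has H3-C9 between 1.88 Å and 1.99 Å in eight of ten reactions and estimates 1.92 Å; calculated: 1.93 Å; the card has B3-H3 between 1.25 Å and 1.27 Å in eight of ten reactions and estimates 1.26 Å; calculated: 1.27 Å.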